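`CC[N:9]=[N+:5]=[N-:3].COC(=O)O[CH:7]=[C:6](C)C`

Look at the ring of five atoms in which the bonds change: N9, N5, N3, C7 and C6. You can find each of them by its label in the reaction as drawn, `CC[N:9]=[N+:5]=[N-:3].COC(=O)O[CH:7]=[C:6](C)C>>CC[N:9]1[N:5]=[N:3][C@H:7](OC(=O)OC)[C:6]1(C)C`. N9 carries the ethyl group and opens the azide chain, which runs on through N5 to N3. C7 carries a hydrogen and the carbonate oxygen, C6 carries two methyl groups, and the two carbons share a double bond. Two bonds form, N9-C6 and N3-C7. N9-N5 drops to a single bond, and C6-C7 drops to a single bond. As drawn, from left to right, this step is a 1,3-dipolar cycloaddition of an azide to an alkene.

So how high is the barrier of this step? Which kind of energy do you quote for it? And where do you start the count? One saddle point can carry several numbers, and all of them can be correct, so let us settle the terms. Here the level is ωB97M-V/def2-TZVP//B3LYP-D3(BJ)/def2-SVP in the gas phase, energies are told in electronic energy and a barrier is measured from the separated molecules, save where something else is named.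

Begin with the bare electronic energy, where you meet a barrier that comes to 22.2 kcal/mol in electronic energy above the separated molecules at ωB97M-V/def2-TZVP//B3LYP-D3(BJ)/def2-SVP in the gas phase. What comes next on the way to a free energy? Zero-point energy is the vibrational energy that a molecule keeps even in its lowest state. With that term included, the saddle point has a barrier that comes to 23.0 kcal/mol in electronic energy with zero-point energy above the separated molecules at ωB97M-V/def2-TZVP//B3LYP-D3(BJ)/def2-SVP in the gas phase. Enthalpy is the next kind, and there you read a barrier that comes to 22.5 kcal/mol in enthalpy above the separated molecules at ωB97M-V/def2-TZVP//B3LYP-D3(BJ)/def2-SVP in the gas phase. Now take free energy in the harmonic treatment, which brings a barrier that comes to 36.4 kcal/mol in free energy (harmonic, 1 atm) above the separated molecules at ωB97M-V/def2-TZVP//B3LYP-D3(BJ)/def2-SVP in the gas phase. What about the low modes? Their treatment gives a barrier that comes to 36.9 kcal/mol in free energy (low modes after Grimme, 1 atm) above the separated molecules at ωB97M-V/def2-TZVP//B3LYP-D3(BJ)/def2-SVP in the gas phase. The standard state is the last choice of this kind, and with it you arrive at a barrier that comes to 35.0 kcal/mol in free energy (low modes after Grimme, 1 M) above the separated molecules at ωB97M-V/def2-TZVP//B3LYP-D3(BJ)/def2-SVP in the gas phase. The harmonic treatment in that same standard state gives a barrier that comes to 34.5 kcal/mol in free energy (harmonic, 1 M) above the separated molecules at ωB97M-V/def2-TZVP//B3LYP-D3(BJ)/def2-SVP in the gas phase.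

Every one of these counts started from the separated molecules. Is there another starting point? Yes: the two partners also form a complex at the reactant end of the path, and that minimum is a zero of its own. Take that complex as your zero and you get a barrier that comes to 27.0 kcal/mol in electronic energy above the complex of the two partners at ωB97M-V/def2-TZVP//B3LYP-D3(BJ)/def2-SVP in the gas phase. On the free-energy side you find a barrier that comes to 28.8 kcal/mol in free energy (low modes after Grimme, 1 M) above the complex of the two partners at ωB97M-V/def2-TZVP//B3LYP-D3(BJ)/def2-SVP in the gas phase. How far apart do the two zeros lie? Counted from the complex of the two partners the barrier in electronic energy at B3LYP-D3(BJ)/def2-SVP in the gas phase is 7.3 kcal/mol higher than counted from the separated molecules. The depth of the complex is no sharp number here: in a double-zeta basis close partners borrow each other's basis functions, and that lowers both the complex and the transition state by a few kcal/mol against the separated molecules.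

Where does the step lead? The ring closes with a reaction energy of -25.6 kcal/mol in electronic energy between the minima at the two ends of the path at ωB97M-V/def2-TZVP//B3LYP-D3(BJ)/def2-SVP in the gas phase. The same path has a reaction energy of -19.6 kcal/mol in electronic energy between the minima at the two ends of the path at B3LYP-D3(BJ)/def2-SVP in the gas phase.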